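`COc1ccccc1[C:5]#[C:3][CH2:9][O:1][S@:7](C)=O`

Five atoms form the ring in which the bonds change at the transition state: S7, O1, C9, C3 and C5, in the step `COc1ccccc1[C:5]#[C:3][CH2:9][O:1][S@:7](C)=O>>COc1ccccc1[C:5](=[C:3]=[CH2:9])[S@@:7](C)(=O)=[O:1]`. As drawn, from left to right, this step is a [2,3] rearrangement of a propargyl sulfinate to an allenyl sulfone.

Read the drawing with suspicion and check what it demands. On the left, S7 is bonded to O1, to a methyl group and to a second oxygen. O1 is bonded to the methylene carbon C9, C9 is bonded to C3, C3 is joined to C5 by a triple bond, and C5 carries the aryl group with its methoxy substituent. On the right, S7 is bonded to C5 and holds the methyl group and two doubly bonded oxygens, while C5, C3 and C9 form a chain with two double bonds.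

One bond forms, C5-S7, and one breaks, C9-O1. The drawn orders shift as well: C5-C3 is triple on the left and double on the right, C3-C9 is single and then double, and O1-S7 is single and then double. S7 stays bonded to O1 on both sides of the arrow, and that oxygen is the atom C9 loses. The drawing gives neither a height for the climb nor a place for the saddle point, and a sceptic takes neither on trust.

The terms need fixing ahead of any figure. What follows is electronic energy at B3LYP-D3(BJ)/def2-SVP in the gas phase wherever nothing else is named, with each barrier counted from the minimum at the reactant end of the path. The bond orders are of Wiberg's kind, in the IAO basis.

Now the pair C5 and S7, which have to meet, and the pair C9 and O1, which have to part. What do C5-S7 and C9-O1 look like at a point on the climb? At 25% of the stretch of the path in which the bonds change the electronic energy at B3LYP-D3(BJ)/def2-SVP in the gas phase is 31.5 kcal/mol above the minimum at the reactant end of the path, with C5-S7 at 2.39 Å (bond order 0.21), C9-O1 at 1.74 Å (0.65).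

Where does the transition state lie? The transition state comes at 35% of the stretch of the path in which the bonds change.

And how high does that saddle point stand? The climb comes out as a 33.9 kcal/mol barrier in electronic energy above the minimum at the reactant end of the path at B3LYP-D3(BJ)/def2-SVP in the gas phase. Beside it stands a 33.4 kcal/mol barrier in electronic energy above the minimum at the reactant end of the path at ωB97M-V/def2-TZVP//B3LYP-D3(BJ)/def2-SVP in the gas phase.

How far have the bond changes come at that saddle point? Judged by how far the bond changes have come at the transition state, 47% on average (under 40% early, over 60% late), the transition state is central; the per cent of the stretch says where it lies on the way, which is another measure. Along the path the bonds change in one stage.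

Beyond the saddle point, does anything still tie C9 to O1, and what order has C5-S7 reached? At 99% of the stretch of the path in which the bonds change the electronic energy at B3LYP-D3(BJ)/def2-SVP in the gas phase is 11.7 kcal/mol above the minimum at the reactant end of the path, with C5-S7 at 1.91 Å (bond order 0.65), C9-O1 at 2.80 Å (0.01). At 99% of that stretch the path is not yet at its end: the energy there lies 10.4 kcal/mol above the minimum at the product end of the path. The calculation finds a reaction energy of 1.3 kcal/mol in electronic energy between the minima at the two ends of the path at B3LYP-D3(BJ)/def2-SVP in the gas phase. Oxidised sulfur needs a larger basis than def2-SVP. On the same geometries the more reliable ωB97M-V/def2-TZVP gives this step a reaction energy of -11.3 kcal/mol. In electronic energy the step is therefore downhill, not uphill.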